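Let us start with the bonds, reading them off the drawing: `c1ccc([C:9](/[CH:6]=[CH:5]\[CH:2]=[CH2:1])=[CH:10]/[CH:7]=[CH2:11])cc1>>c1ccc([C:9]2=[CH:6]/[CH:5]=[CH:2]\[CH2:1][CH2:11]/[CH:7]=[CH:10]\2)cc1`. One bond forms, C1-C11, and it joins the two methylene ends of the chain. Nothing leaves the molecule, and every atom of the chain stays bonded to its neighbours. C1-C2, C5-C6, C9-C10 and C7-C11 are drawn double in the tetraene, and each drops to a single bond. C2-C5, C6-C9 and C10-C7 are drawn single, and each rises to a double bond. The drawn product carries an eight-membered ring. A phenyl group sits on C9, an inner carbon of the chain, while the two methylene ends carry hydrogens alone.

That leaves us with a handful of open questions on the board. How close are C1 and C11 at the saddle point? How much of the new bond exists there, and where do the bonds along the chain stand at that moment? Does charge pass from one methylene end to the other as they meet? How high is the climb, and where does the step end?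

Let us give the step its name before we go on. The step drawn here, read from left to right, is an 8 pi electrocyclic ring closure of an octatetraene. The overall barrier would be counted from the lowest conformer of the tetraene; the reactant end of the computed path is a coiled form of the chain that lies above that conformer, so the barrier given below, counted from that end, is smaller and is not the overall barrier of the reaction.

Now we turn to the saddle point itself. The optimised structure has C1-C11 measuring 2.34 Å at the transition state, and the closed ring has C1-C11 measuring 1.53 Å at the product end of the path.

For the bonding, we need one convention: by bond order is meant the Wiberg bond order in the IAO basis, by charge the IAO charge, at B3LYP-D3(BJ)/def2-SVP. The new link shows a bond order of 0.30 for C1-C11 at the transition state, and C1-C11 has made 29% of its change in bond order.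

Next we walk along the chain. On the side of C1 we find a bond order of 1.55 for C1-C2 and a bond order of 1.52 for C5-C6. On the side of C11 we find a bond order of 1.55 for C7-C11 and a bond order of 1.45 for C9-C10. The three chain bonds drawn single in the tetraene carry a bond order of 1.33 for C2-C5, a bond order of 1.35 for C10-C7 and a bond order of 1.29 for C6-C9.

So where on the path are we? The transition state is early.

What about the charge at the two ends? The tetraene starts with C1 with a charge of -0.26 e at the reactant end of the path and C11 with a charge of -0.27 e. At the saddle point we read C1 with a charge of -0.24 e at the transition state and C11 with a charge of -0.25 e.

That brings us to the energies, and here energies are given in electronic energy with zero-point energy at B3LYP-D3(BJ)/def2-TZVP//B3LYP-D3(BJ)/def2-SVP in the gas phase and a barrier is counted from the minimum at the reactant end of the path, unless something else is named. For the climb, the calculation gives a barrier of 4.8 kcal/mol in electronic energy with zero-point energy above the minimum at the reactant end of the path at B3LYP-D3(BJ)/def2-TZVP//B3LYP-D3(BJ)/def2-SVP in the gas phase.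

Where, then, does the step end? The ring closure comes out with a reaction energy that comes to -17.6 kcal/mol in electronic energy with zero-point energy between the minima at the two ends of the path at B3LYP-D3(BJ)/def2-TZVP//B3LYP-D3(BJ)/def2-SVP in the gas phase.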